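Start with the groups on the reacting atoms in `C[c:1]1[n:4][cH:7][cH:3][n:11][n:2]1.CC[C:8](C)=[CH2:10]>>CC[C@@:8]1(C)[C@:1]2(C)[N:4]=[CH:7][C@@H:3]([N:11]=[N:2]2)[CH2:10]1`: in the ring, C1 carries a methyl group and C3 a hydrogen, and on the alkene C8 carries a methyl group and an ethyl group, while C10 is a methylene end. As drawn, from left to right, this step is a Diels-Alder reaction of an azine with an alkene.

What is each molecule? The azine is a six-membered ring of three carbons and three nitrogens, and you can walk round it as C1, N4, C7, C3, N11, N2 and back to C1. C7 carries a hydrogen too, N2 and N11 are bonded to each other, and C1 and C3 stand opposite each other across the ring. The alkene is an open chain with one double bond, C8-C10; C8 bears no hydrogen and C10 bears two.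

Which bonds form? Two, both between carbons: C1-C8 forms and C3-C10 forms, in the same step. The alkene's C8-C10 drops to a single bond. Inside the ring, C1-N2, C1-N4, N11-C3 and C7-C3 each drop to a single bond, while N2-N11 and N4-C7 each rise to a double bond.

What is new in the product? C1 and C3 are now linked by three bridges of two atoms each: N4 and C7, N2 and N11, C8 and C10. C1 now bears C8 beside its methyl group and its two nitrogens; C3 bears C10 beside its hydrogen, C7 and N11.

Gas phase, electronic energies, barriers from the separated molecules; the geometries come from B3LYP-D3(BJ)/def2-SVP. This step's barrier reads 18.4 kcal/mol at B3LYP-D3(BJ)/def2-SVP and 22.8 kcal/mol at ωB97M-V/def2-TZVP, a move by +4.4 kcal/mol. For that change the class's median is +4.2 kcal/mol over 221 steps computed alike; eight of ten lie between +3.2 kcal/mol and +6.0 kcal/mol; this step lies inside that span. In eight of ten or more of these steps the class's median, added to the barrier at B3LYP-D3(BJ)/def2-SVP, gave the barrier at ωB97M-V/def2-TZVP to within 1.8 kcal/mol: on a next step of the class computed alike allow for that much. For this step the sum is 22.6 kcal/mol and the barrier at ωB97M-V/def2-TZVP 22.8 kcal/mol: 0.2 kcal/mol apart, within the allowance.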